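Start with what is drawn, and ask what sits on the reacting atoms. Here is the methoxymethyl member: `CC/[CH:2]=[N+:3](/C)[O-:7].COC[CH:9]=[CH2:4]>>CC[C@H:2]1[N:3](C)[O:7][C@H:9](COC)[CH2:4]1`. On the nitrone, C2 carries an ethyl group, while N3 carries a methyl group and O7. On the alkene, C4 is a bare methylene end and C9 bears the methoxymethyl group. Now make the one change, and you have the alkene `CNC(=O)[CH:9]=[CH2:4]`, with a methylcarbamoyl group on C9 and everything else untouched. Where does that change sit, then? Directly on an atom that gains a bond. C9 is the carbon that takes up O7, and C2-C4 forms at the other end of the alkene.

What should the change do to the barrier? The forecaster reasoned that a saturated side chain would barely shift the alkene's frontier orbitals. It reasoned that the carbonyl of the methylcarbamoyl group would be conjugated with the alkene and would lower its empty orbital. It expected C4 to become electron-poor, just where the nitrone carbon C2 should bond, mistaking C2 for the nucleophilic end, which in a nitrone is the oxygen. The forecaster concluded that the methylcarbamoyl member would have the lower barrier, and it expected a definite gap between the two.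

Take the energies now: here the level is ωB97M-V/def2-TZVP//B3LYP-D3(BJ)/def2-SVP in the gas phase, energies are told in electronic energy and a barrier is measured from the separated molecules, save where something else is named. Each member's transition state is the endo one; the exo paths are not compared here. The blind forecast that the methylcarbamoyl member would have the lower barrier holds: the barrier in electronic energy above the separated molecules at ωB97M-V/def2-TZVP//B3LYP-D3(BJ)/def2-SVP in the gas phase for the methylcarbamoyl member, 9.0 kcal/mol, is lower than that for the methoxymethyl member, 14.9 kcal/mol. What separates the two members? The barrier in electronic energy above the separated molecules at ωB97M-V/def2-TZVP//B3LYP-D3(BJ)/def2-SVP in the gas phase of the methylcarbamoyl member lies 5.9 kcal/mol below that of the methoxymethyl member. The blind forecast of 3.0 kcal/mol for the gap by which the methylcarbamoyl member would lie below the other, both barriers taken in electronic energy above the separated molecules at ωB97M-V/def2-TZVP//B3LYP-D3(BJ)/def2-SVP in the gas phase, came out 2.9 kcal/mol too small. Beside these stands a second pair: the barrier in electronic energy above the separated molecules at B3LYP-D3(BJ)/def2-SVP in the gas phase for the methoxymethyl member, 9.6 kcal/mol, is higher than that for the methylcarbamoyl member, 2.2 kcal/mol.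

Now go to the transition states. To read them, you need one convention: charges are IAO charges and bond orders are Wiberg bond orders in the IAO basis, at B3LYP-D3(BJ)/def2-SVP. The transition state is early in both members.

The group sits on C9. The next bond to ask about is O7-C9. O7-C9 at the transition state of the methylcarbamoyl member, 2.22 Å, is longer than that bond at the transition state of the methoxymethyl member, 2.16 Å. Now take the other new bond, at the methylene end of the alkene. C2-C4 at the transition state of the methylcarbamoyl member, 2.04 Å, is shorter than that bond at the transition state of the methoxymethyl member, 2.17 Å. Stay with the methylcarbamoyl member for a moment: C2-C4 is further along than O7-C9 at the transition state of the methylcarbamoyl member.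

What charges do the atoms of the new bonds carry? On the alkene carbons, the charge on C9 at the transition state of the methylcarbamoyl member, -0.15 e, is more negative than that at the transition state of the methoxymethyl member, -0.09 e, and the charge on C4 at the transition state of the methoxymethyl member, -0.32 e, is more negative than that at the transition state of the methylcarbamoyl member, -0.29 e. On the nitrone side, the charge on O7 at the transition state of the methoxymethyl member, -0.45 e, is more negative than that at the transition state of the methylcarbamoyl member, -0.42 e, and the charge on C2 at the transition state of the methoxymethyl member, -0.03 e, and that at the transition state of the methylcarbamoyl member, -0.02 e, are about the same.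

Where does the step end? The reaction energy in electronic energy between the separate, relaxed molecules of the two sides at ωB97M-V/def2-TZVP//B3LYP-D3(BJ)/def2-SVP in the gas phase for the methoxymethyl member, -34.9 kcal/mol, and that for the methylcarbamoyl member, -35.3 kcal/mol, are about the same.

Does the C2-C4 distance at the transition state go along with the barrier here?
In this pair the lower barrier in electronic energy above the separated molecules at ωB97M-V/def2-TZVP//B3LYP-D3(BJ)/def2-SVP in the gas phase goes with the shorter C2-C4 distance at the transition state.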